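On the left of `C1CC1/[CH:4]=[S+:8]/[O-:2].CC(=O)[C:9]#[CH:3]>>CC(=O)[C:9]1=[CH:3][C@@H:4](C2CC2)[S:8][O:2]1`, C4 carries the cyclopropyl group and one hydrogen and is double-bonded to S8, which bears the formal plus charge, while O2 on S8 bears the formal minus charge. In the alkyne partner, C9 carries the acetyl group and C3 carries one hydrogen. Reading across the arrow, C4-C3 forms and O2-C9 forms, which makes two new bonds. C4-S8 drops to a single bond. C3-C9 is drawn triple on the left and double on the right. The product is a five-membered ring of C9, C3, C4, S8 and O2, with the acetyl group on C9 and the cyclopropyl group on C4.

The step drawn here, read from left to right, is a 1,3-dipolar cycloaddition of a sulfine (a thiocarbonyl oxide) to an alkyne.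

The geometries come from B3LYP-D3(BJ)/def2-SVP in gas phase: the saddle point and the minima on both sides were optimised there, and every other level in these notes is a single point on those geometries. At the saddle point the reacting atoms form a ring of five atoms.

Questions to keep open: how high is the barrier at the geometry's own level? What does each single point give for this same saddle point? And how far does each one stand from the geometry's own number?

Barriers are counted from the separated molecules; unless something else is named they are given in electronic energy, in the gas phase, at B3LYP-D3(BJ)/def2-SVP. At the geometry's own level the calculation finds a 6.9 kcal/mol barrier in electronic energy above the separated molecules at B3LYP-D3(BJ)/def2-SVP in the gas phase. Swapping only the basis set yields a 6.7 kcal/mol barrier in electronic energy above the separated molecules at B3LYP-D3(BJ)/6-31G(d)//B3LYP-D3(BJ)/def2-SVP in the gas phase.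

Now a second functional, with three basis sets one after another. The series opens with a 10.3 kcal/mol barrier in electronic energy above the separated molecules at M06-2X/6-31G(d)//B3LYP-D3(BJ)/def2-SVP in the gas phase. After it stands a 12.6 kcal/mol barrier in electronic energy above the separated molecules at M06-2X/6-311+G(d,p)//B3LYP-D3(BJ)/def2-SVP in the gas phase. The series closes with a 17.8 kcal/mol barrier in electronic energy above the separated molecules at M06-2X/def2-TZVP//B3LYP-D3(BJ)/def2-SVP in the gas phase.

What about the energy of the whole step, taken in the same order of levels? At the geometry's own level the step has a -68.7 kcal/mol reaction energy in electronic energy between the separate, relaxed molecules of the two sides at B3LYP-D3(BJ)/def2-SVP in the gas phase. Swapping only the basis set brings a -66.8 kcal/mol reaction energy in electronic energy between the separate, relaxed molecules of the two sides at B3LYP-D3(BJ)/6-31G(d)//B3LYP-D3(BJ)/def2-SVP in the gas phase. The second functional opens with a -72.6 kcal/mol reaction energy in electronic energy between the separate, relaxed molecules of the two sides at M06-2X/6-31G(d)//B3LYP-D3(BJ)/def2-SVP in the gas phase. Next comes a -65.8 kcal/mol reaction energy in electronic energy between the separate, relaxed molecules of the two sides at M06-2X/6-311+G(d,p)//B3LYP-D3(BJ)/def2-SVP in the gas phase. The series ends on a -55.5 kcal/mol reaction energy in electronic energy between the separate, relaxed molecules of the two sides at M06-2X/def2-TZVP//B3LYP-D3(BJ)/def2-SVP in the gas phase.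

Back to the barrier, and to the last question, in the same order again. For the basis-set swap, set against B3LYP-D3(BJ)/def2-SVP, B3LYP-D3(BJ)/6-31G(d)//B3LYP-D3(BJ)/def2-SVP moves the barrier, counted from the separated molecules, by 0.2 kcal/mol, which counts as about the same, both in electronic energy in the gas phase. On the second functional, set against B3LYP-D3(BJ)/def2-SVP, M06-2X/6-31G(d)//B3LYP-D3(BJ)/def2-SVP raises the barrier, counted from the separated molecules, by 3.4 kcal/mol, both in electronic energy in the gas phase. With its next basis set, set against B3LYP-D3(BJ)/def2-SVP, M06-2X/6-311+G(d,p)//B3LYP-D3(BJ)/def2-SVP raises the barrier, counted from the separated molecules, by 5.7 kcal/mol, both in electronic energy in the gas phase. And for the final single point, set against B3LYP-D3(BJ)/def2-SVP, M06-2X/def2-TZVP//B3LYP-D3(BJ)/def2-SVP raises the barrier, counted from the separated molecules, by 10.9 kcal/mol, both in electronic energy in the gas phase.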